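In `CC/[C:2](C)=[S+:5]/[O-:6].COC(=O)[CH:1]=[CH2:7]>>CC[C@@:2]1(C)[S:5][O:6][CH2:7][C@H:1]1C(=O)OC` the bonds to be made are C2-C1 and O6-C7, each a new bond between the two molecules. C2-S5 drops to a single bond, and C1-C7 drops to a single bond as well. One molecule, `CC/[C:2](C)=[S+:5]/[O-:6]`, carries C2, which bears a methyl and an ethyl group and is double-bonded to S5. S5 bears the formal plus charge and is singly bonded to O6, which bears the formal minus charge. The other, `[CH2:7]=[CH:1]C(=O)OC`, has its double bond between C1, which carries the methyl ester group, and C7, a methylene end. C2 and O6 are the two ends of the three-atom chain, and C1 and C7 are the two ends of the double bond, so each end of the chain has a carbon to meet. As drawn, C2 meets C1, the carbon with the ester group, and O6 meets the methylene end C7. S5 stands in the middle of the chain and takes no new bond. The product, `CC[C@@:2]1(C)[S:5][O:6][CH2:7][C@H:1]1C(=O)OC`, is a five-membered ring, read round as C2, S5, O6, C7, C1, with no formal charge on any atom. S5-O6 is drawn as a single bond on both sides of the arrow. C2 now carries four different groups, and so does C1, and the product is drawn with a defined configuration at each. At the transition state the reacting atoms form a ring of five atoms, and its shape is endo, with the ester carbonyl group s-trans to the C1-C7 double bond.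

How high does this saddle point lie? No structure was relaxed in a solvent: each number there rests on single points at the gas-phase geometries and is set against the gas phase; energies are electronic, at B3LYP-D3(BJ)/def2-SVP, the barrier counted from the complex of the two partners; 0.5 kcal/mol or less counts as about the same. For this ring closure the calculation gives a barrier of 15.8 kcal/mol in the gas phase. The ester group on C1 and the two alkyl groups on C2 keep all their own bonds in this step. In acetonitrile the conductor-like model raises the barrier by 0.9 kcal/mol and SMD raises it by 0.5 kcal/mol: the second counts as about the same as in the gas phase. In toluene the conductor-like model raises the barrier by 0.5 kcal/mol and SMD raises it by 0.2 kcal/mol: both count as about the same as in the gas phase. Acetonitrile and toluene leave the barrier about where the other does, 0.4 kcal/mol apart, both in the conductor-like model. By charge is meant the IAO charge. The labelled atoms are C2, S5 and O6 of the chain and C1 and C7 of the double bond, and at them C2-C1 and O6-C7 form and C2-S5 and C1-C7 drop to single bonds. The labelled atoms bear 0.49 e less charge, whatever its sign, at the transition state than at the reactant end of the path. Of every 100 steps computed alike whose labelled atoms bear over 0.10 e less charge, signs aside, at the transition state, acetonitrile in the conductor-like model lowers the barrier in 31, leaves it about the same in 35 and raises it in 34: this step is one of the 34 with the higher barrier; in SMD acetonitrile leaves this step's barrier about the same. The def2-SVP basis is too small for the bonds of oxidised sulfur. B3LYP-D3(BJ)/def2-SVP puts this step's gas-phase barrier too low: on the same geometries ωB97M-V/def2-TZVP gives 23.8 kcal/mol.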